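`FC(F)(F)O[C:1]1=[CH:6][C@@H:4]2O[C@H:9]1[CH:2]=[CH:8]2>>FC(F)(F)O[c:1]1[cH:6][cH:4]o[cH:9]1.[CH:8]#[CH:2]`

`Fc1cc(F)cc([C:1]2=[CH:6][C@@H:4]3O[C@H:9]2[CH:2]=[CH:8]3)c1>>Fc1cc(F)cc(-[c:1]2[cH:6][cH:4]o[cH:9]2)c1.[CH:8]#[CH:2]`

Each of the two reactions drawn here, read from left to right, is a retro-Diels-Alder loss of an alkyne from a 7-oxanorbornadiene to a furan.

Same in both reactions: the bicyclic core and everything that happens to it. The trifluoromethoxy member and the 3,5-difluorophenyl member each start from a six-membered carbon ring spanned by one bridging oxygen. The bridgeheads are C4 and C9, both bonded to that oxygen. Two carbon bridges join them: C6 and C1 on one side, C8 and C2 on the other, each pair drawn with a double bond. C4 carries C6 and C8; C9 carries C1 and C2.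

Two bonds break, C4-C8 and C9-C2, and the drawing shows no new bond between atoms that were unconnected. C2-C8 rises to a triple bond, and that unit leaves as ethyne, identical for both members. In the ring of C1, C6, C4, the oxygen and C9, C4-C6 rises to a double bond, C1-C9 rises to a double bond and C6-C1 drops to a single bond.

One thing differs, the group on C1: a trifluoromethoxy group attached through its oxygen in the trifluoromethoxy member, a 3,5-difluorophenyl ring attached through a ring carbon in the 3,5-difluorophenyl member. C1 is neither of the atoms whose bonds break; it is bonded directly to C9, which gives up C9-C2. The other product is a furan that keeps the group on C1, with C9 between C1 and the ring oxygen.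

A gap is called only where it is larger than 1.0 kcal/mol; the barriers are given in electronic energy, in the gas phase; the geometries come from B3LYP-D3(BJ)/def2-SVP for both levels; for either member a barrier is the height above the reactant at its lowest located minimum.

At M06-2X/def2-TZVP the barrier is 39.4 kcal/mol for the trifluoromethoxy member and 38.0 kcal/mol for the 3,5-difluorophenyl member; between the two lies a gap of 1.4 kcal/mol, the 3,5-difluorophenyl member being the lower.

At ωB97M-V/def2-TZVP, the trifluoromethoxy member has a barrier of 42.9 kcal/mol and the 3,5-difluorophenyl member one of 41.6 kcal/mol: the 3,5-difluorophenyl member has the lower barrier, by 1.3 kcal/mol.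

Between M06-2X/def2-TZVP and ωB97M-V/def2-TZVP the two barriers move by +3.5 kcal/mol (the trifluoromethoxy member) and +3.6 kcal/mol (the 3,5-difluorophenyl member); the gap between the two, counted as the 3,5-difluorophenyl member's barrier less the trifluoromethoxy member's, changes from -1.4 kcal/mol to -1.3 kcal/mol, by 0.1 kcal/mol.

Taking the counted pairs of the class together, 202 pairs of 157 reactions, 3.9 kcal/mol is the median size of a barrier's move and 0.2 kcal/mol that of a gap's; eight of ten gaps move by 0.4 kcal/mol or less; of the 83 pairs whose gap is called at M06-2X/def2-TZVP, the order at ωB97M-V/def2-TZVP is the same in 77, the reverse in none and too close to call in 6; the count takes in this pair too.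

If a further pair of this class is in question, the estimate of the gap at ωB97M-V/def2-TZVP is the gap at M06-2X/def2-TZVP, to within 0.4 kcal/mol in eight cases of ten; the barriers themselves move at least twice as far: 3.9 kcal/mol in the median against 0.2 kcal/mol; these numbers leave aside how near either level comes to the truth.

This pair's gap moves by 0.1 kcal/mol, within the allowance of 0.4 kcal/mol; the 3,5-difluorophenyl member has the lower barrier at M06-2X/def2-TZVP and at ωB97M-V/def2-TZVP alike: the order holds.

How often such an estimate holds was counted on some computed cases of the class; for further cases it may hold less often.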